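Start from the drawing: `CCOC(=O)[C:7]#[N+:6][O-:1].CN(C)[C:8]#[N:3]>>CCOC(=O)[c:7]1[n:6][o:1][c:8](N(C)C)[n:3]1`. The ester group sits directly on C7, and N6 links C7 to O1. N6 carries a formal positive charge and O1 a formal negative one. In the other molecule the dimethylamino group sits on C8, and N3 is the terminal atom of the triple bond to C8. Partner A is `CCOC(=O)[C:7]#[N+:6][O-:1]`, which bears O1, N6 and C7, and partner B is `CN(C)[C:8]#[N:3]`, which bears N3 and C8. The step drawn here, read from left to right, is a 1,3-dipolar cycloaddition of a nitrile oxide to a cyano group.

Two new bonds form, C7-N3 and O1-C8. The product ring holds five atoms: C7, N6, O1, C8 and N3. The ester group ends up on a ring carbon joined to N3 and N6, and the dimethylamino group on a ring carbon joined to O1 and N3. Nothing is drawn as breaking, yet C7-N6 and N3-C8 are triple bonds in the reactants and neither stays triple in the ring.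

Open questions for later me: do the new bonds arise in one go, or does an intermediate lie between them? Which of them changes first? How far along are they at the saddle point? Which partner gives electrons, and what does bending each one cost?

On the first question, the path runs in one stage. Along the path C7-N3 changes before O1-C8. The saddle point shows C7-N3 at 1.98 Å and O1-C8 at 2.59 Å at the transition state, and the product end has a C7-N3 distance of 1.37 Å at the product end of the path and an O1-C8 distance of 1.35 Å.

Now for how far each bond has come. Bond orders are Wiberg bond orders in the IAO basis and charges are IAO charges, at B3LYP-D3(BJ)/def2-SVP. The new bonds stand at C7-N3 with a bond order of 0.33 at the transition state and O1-C8 with a bond order of 0.12. C7-N3 stands at 27% of its change in bond order, and O1-C8 stands at 11% of its change in bond order. The two forming bonds have made 19% of their change in bond order on average, and this is an early transition state. The bonds already in place stand at N6-O1 with a bond order of 1.41 at the transition state, C7-N6 with a bond order of 2.04 and N3-C8 with a bond order of 2.49.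

Now the electrons. Partner B has given up 0.11 e of charge at the transition state, and partner A has taken up 0.11 e of charge at the transition state. On the orbital side, the gap from the HOMO of partner A to the LUMO of partner B at B3LYP-D3(BJ)/def2-SVP, 8.6 eV, is larger than the gap from the HOMO of partner B to the LUMO of partner A at B3LYP-D3(BJ)/def2-SVP, 4.8 eV.

Energies next: unless something else is named, an energy here is a free energy (low modes after Grimme, 1 M) at B3LYP-D3(BJ)/def2-TZVP on geometries from B3LYP-D3(BJ)/def2-SVP in the gas phase and a barrier is counted from the complex of the two partners. Partner A needs 17.5 kcal/mol of electronic energy to distort partner A into its transition-state shape at B3LYP-D3(BJ)/def2-SVP in the gas phase. Partner B needs 2.3 kcal/mol of electronic energy to distort partner B into its transition-state shape at B3LYP-D3(BJ)/def2-SVP in the gas phase. The calculation finds an electronic interaction energy of -11.5 kcal/mol between the two distorted partners at the transition state at B3LYP-D3(BJ)/def2-SVP in the gas phase.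

How high is the barrier, then? The step needs a barrier of 18.2 kcal/mol above the complex of the two partners, in free energy (low modes after Grimme, 1 M) at B3LYP-D3(BJ)/def2-TZVP//B3LYP-D3(BJ)/def2-SVP in the gas phase. And where does the step end? It ends with a reaction energy that comes to -45.3 kcal/mol between the minima at the two ends of the path, in free energy (low modes after Grimme, 1 M) at B3LYP-D3(BJ)/def2-TZVP//B3LYP-D3(BJ)/def2-SVP in the gas phase. For steps of this kind the more reliable ωB97M-V/def2-TZVP puts the reaction energy about 10 kcal/mol lower than B3LYP-D3(BJ)/def2-TZVP does, which would make it about -55 kcal/mol in free energy for this step.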